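`C=[C:9]=[O:7].C[C:4](F)=[C:2]=O`

Start with what is drawn. C4 carries a methyl group and a fluorine, and it sits next to C2, the carbonyl carbon of its ketene. C9 is the central carbon of the parent ketene, flanked by a methylene end and by O7. What has to change? The new bonds are C4-C9 and C2-O7, while C4-C2 and C9-O7 each drop to a single bond. The product `C=[C:9]1[O:7][C:2](=O)[C@@:4]1(C)F` holds a four-membered ring.

The step drawn here, read from left to right, is a [2+2] cycloaddition of two ketenes to a 4-alkylidene beta-lactone (the diketene type).

What can the groups on C4 tell us about the height of the barrier? The forecaster reasoned that the methyl group would help C4 act as the nucleophile, but it thought the fluorine would pull density away from C4. The forecaster expected this to raise the barrier. It expected the quaternary centre at C4 to make the ring closure costly as well. And what about the energy balance of the whole step? The forecaster reasoned that the new sigma bonds would more than repay the loss of the cumulated double bonds. It thought the four-membered ring and the quaternary carbon would take back a fair portion of that gain. It expected a moderately downhill reaction.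

Any height needs its terms fixed before it means anything: energies are given in electronic energy at ωB97M-V/def2-TZVP//B3LYP-D3(BJ)/def2-SVP in the gas phase, unless something else is named, and a barrier is counted from the separated molecules.

So how high is the saddle point? The calculation finds a barrier of 15.4 kcal/mol in electronic energy above the separated molecules at ωB97M-V/def2-TZVP//B3LYP-D3(BJ)/def2-SVP in the gas phase. On that height, the blind forecast of 30.0 kcal/mol for the barrier in electronic energy above the separated molecules at ωB97M-V/def2-TZVP//B3LYP-D3(BJ)/def2-SVP in the gas phase was 14.6 kcal/mol too high.

Where does the step end? The computed balance is a reaction energy in electronic energy between the separate, relaxed molecules of the two sides at ωB97M-V/def2-TZVP//B3LYP-D3(BJ)/def2-SVP in the gas phase that comes to -39.3 kcal/mol. The blind forecast of -19.0 kcal/mol for the reaction energy in electronic energy between the separate, relaxed molecules of the two sides at ωB97M-V/def2-TZVP//B3LYP-D3(BJ)/def2-SVP in the gas phase was 20.3 kcal/mol too high.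

A sceptic should now ask what that barrier is counted from. The same saddle point also carries a barrier of 18.5 kcal/mol in electronic energy above the complex of the two partners at ωB97M-V/def2-TZVP//B3LYP-D3(BJ)/def2-SVP in the gas phase.

How much rests on the method? On the geometries optimised at B3LYP-D3(BJ)/def2-SVP, the saddle point's and those of the minima on both sides, the barrier in electronic energy above the separated molecules in the gas phase comes to 13.1 kcal/mol at B3LYP-D3(BJ)/def2-SVP, 13.2 kcal/mol at M06-2X/6-31G(d), 16.5 kcal/mol at ωB97X-D/6-311+G(d,p), 15.2 kcal/mol at ωB97X-D/def2-SVP and 15.4 kcal/mol at ωB97M-V/def2-TZVP.

Each of these can also be set against the level that supplied the geometries. In electronic energy in the gas phase, the change from B3LYP-D3(BJ)/def2-SVP to M06-2X/6-31G(d)//B3LYP-D3(BJ)/def2-SVP moves the barrier, counted from the separated molecules, by 0.2 kcal/mol, which counts as about the same. In electronic energy in the gas phase, the change from B3LYP-D3(BJ)/def2-SVP to ωB97X-D/6-311+G(d,p)//B3LYP-D3(BJ)/def2-SVP raises the barrier, counted from the separated molecules, by 3.4 kcal/mol. In electronic energy in the gas phase, the change from B3LYP-D3(BJ)/def2-SVP to ωB97X-D/def2-SVP//B3LYP-D3(BJ)/def2-SVP raises the barrier, counted from the separated molecules, by 2.2 kcal/mol.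

One question is left: what happens once a continuum surrounds the molecules? Going from the gas phase to a conductor-like polarizable continuum model of acetonitrile at B3LYP-D3(BJ)/def2-SVP, in electronic energy, lowers the barrier, counted from the separated molecules, by 3.1 kcal/mol, and going from the gas phase to the SMD (solvation model based on density) continuum model of acetonitrile at B3LYP-D3(BJ)/def2-SVP, in electronic energy, lowers the barrier, counted from the separated molecules, by 3.4 kcal/mol. Going from the gas phase to a conductor-like polarizable continuum model of toluene at B3LYP-D3(BJ)/def2-SVP, in electronic energy, lowers the barrier, counted from the separated molecules, by 1.6 kcal/mol, and going from the gas phase to the SMD (solvation model based on density) continuum model of toluene at B3LYP-D3(BJ)/def2-SVP, in electronic energy, lowers the barrier, counted from the separated molecules, by 1.4 kcal/mol.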